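`[CH:6]#[N+:2][CH2-:9].C[CH:5]=[O:7]>>C[C@H:5]1[CH:6]=[N:2][CH2:9][O:7]1`

`[CH:6]#[N+:2][CH2-:9].[CH2:5]=[O:7]>>[CH:6]1=[N:2][CH2:9][O:7][CH2:5]1`

One class holds both reactions shown: taken from left to right as drawn, either one is a 1,3-dipolar cycloaddition of a nitrile ylide to a carbonyl group.

The same nitrile ylide stands on the left-hand side of both reactions: C6 is triple-bonded to the positively charged N2, which also carries the negatively charged methylene carbon C9. Its partner on that side is a carbonyl compound with the double bond C5-O7. The right-hand side of each reaction is one uncharged five-membered ring, running C5, C6, N2, C9, O7 and back to C5. That side has two bonds that the left-hand side lacks, C6-C5 and C9-O7, and neither reaction breaks a bond outright. C5-O7 drops to a single bond, and the carbon-nitrogen triple bond appears as a double bond. The one changed group sits on C5, an atom whose bonds change, on both sides of the reaction: C5 carries a methyl group in the methyl member and a second hydrogen atom in the hydrogen member.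

Structures are not part of the comparison: reactants and products are those optimised at B3LYP-D3(BJ)/def2-SVP for both levels; the reaction energies compared are electronic ones, for the gas phase; two reaction energies within 1.0 kcal/mol of each other are too close to call; otherwise the more negative one is named as the lower; right-hand side less left-hand side, taken between the separate, relaxed molecules of the two sides: that is either member's reaction energy.

Taken at B3LYP/def2-SVP, the reaction energy is -50.4 kcal/mol in the methyl member's case and -56.3 kcal/mol in the hydrogen member's; the hydrogen member's reaction energy is the lower of the two, by 5.9 kcal/mol.

At B3LYP-D3(BJ)/def2-SVP the reaction energy of the methyl member is -54.5 kcal/mol and that of the hydrogen member -59.4 kcal/mol; the hydrogen member's reaction energy is the lower of the two, by 4.9 kcal/mol.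

On paper, the hydrogen member's reaction forwards and the methyl member's backwards add up to an exchange, whose energy is the hydrogen member's reaction energy less the methyl member's.

Between B3LYP/def2-SVP and B3LYP-D3(BJ)/def2-SVP the shifts in reaction energy are -4.1 kcal/mol for the methyl member, -3.1 kcal/mol for the hydrogen member; the difference between the two changes by 1.0 kcal/mol, from -5.9 kcal/mol to -4.9 kcal/mol.

The count for this class covers 35 pairs built from 33 reactions: a pair's difference changes by a median of 1.7 kcal/mol, against 6.3 kcal/mol for a reaction energy alone, both as sizes; in eight pairs out of ten the change is 2.2 kcal/mol or less; a lower member is named at B3LYP/def2-SVP in 18 pairs; at B3LYP-D3(BJ)/def2-SVP that member stays lower in 11, gives way in 2, and the call is too close in 5; that count includes this pair.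

In the case of one more pair from this class, take the difference at B3LYP-D3(BJ)/def2-SVP to be its value at B3LYP/def2-SVP: within 2.2 kcal/mol of that value eight times out of ten; in 11 of the 18 ranked pairs the lower member stays the same; the 1.7 kcal/mol of a difference compares with 6.3 kcal/mol for a reaction energy on its own: at least double; whether either level is right in itself, these counts do not say.

For this pair the rule is off by 1.0 kcal/mol, a miss within the 2.2 kcal/mol that covers eight pairs in ten; at B3LYP/def2-SVP as at B3LYP-D3(BJ)/def2-SVP, the lower reaction energy belongs to the hydrogen member.

How often such an estimate holds was counted on some computed cases of the class; for further cases it may hold less often.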